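`CN([C@H]1CCOc2ccccc21)[C@H]1C[C:4](=[O:3])c2ccccc21.[MnH:6]<-1<-2(<-[C-]#[O+])(<-[NH:5](CC[P:8]1(C(C)C)C(C)C)CC[P:7]2(C(C)C)C(C)C)<-[C-]#[O+]`

The organic partner is a ketone, with O3 on C4 in a five-membered ring fused to a benzene ring, and that ring also carries a tertiary amine bearing a methyl group and a chroman ring. It is bound to no metal, and C4 is the carbon that the metal's hydrogen reaches. The drawing of the step is `CN([C@H]1CCOc2ccccc21)[C@H]1C[C:4](=[O:3])c2ccccc21.[MnH:6]<-1<-2(<-[C-]#[O+])(<-[NH:5](CC[P:8]1(C(C)C)C(C)C)CC[P:7]2(C(C)C)C(C)C)<-[C-]#[O+]>>CN([C@H]1CCOc2ccccc21)[C@H]1C[C@@H:4]([O-:3])c2ccccc21.[Mn+:6]<-1<-2(<-[P:7](CC[NH:5]1CC[P:8]2(C(C)C)C(C)C)(C(C)C)C(C)C)(<-[C-]#[O+])<-[C-]#[O+]`. Behind both geometries and energies stands a neural network potential, OrbMol v2. At the start the two drawn molecules make up one complex. In kind, the step is a hydride transfer from manganese to a carbonyl carbon, which gives an ion pair. In the starting complex Mn6 bears two carbon monoxide ligands and an amine pincer with two diisopropylphosphino arms, with H6 on Mn6 and H5 on N5 of the pincer, whose donors are N5, P7 and P8. Arrows in the drawing mark ligands that give both electrons of the bond. As drawn, C4-H6 forms, and Mn6-H6 breaks.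

The forecaster saw the drawing, the kind of step, the method and a note on the starting form, but no number. The forecaster judged that the phosphine arms and the amine made manganese electron-rich, and that the carbon monoxide ligands took back too little of that density to spoil the nucleophilicity of the hydride. It reasoned that conjugation with the fused arene dulled C4 a little, and that the amine substituent hindered one approach while the other stayed easy. It expected H5 to hydrogen-bond to O3 as H6 moved over, making the charge separation far cheaper than a free ion pair in the gas phase suggested, in a concerted outer-sphere transfer that stopped short of proton transfer. It judged the product modestly uphill, with a metal-hydride bond and a carbonyl pi bond lost, a carbon-hydrogen bond gained, and a vacant metal site adding to the cost. It reasoned that an uphill step placed a moderate barrier somewhat late along the path.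

OrbMol v2 imitates ωB97M-V/def2-TZVPD, and a small network trained at this level on similar steps corrected the electronic energies. The complex was treated as a singlet throughout. The scale is gas-phase electronic energy, from the starting form. The calculation located a saddle point 10.2 kcal/mol above the start. Just one starting arrangement and conformer of the partners was followed. The second minimum sits 8.2 kcal/mol above the first. For the barrier the guess stood at 12.0 kcal/mol, 1.8 kcal/mol too high, and for end minus start the forecast stood at 6.0 kcal/mol, 2.2 kcal/mol too low. In one direction, forward or back, the barrier lies near the error of the method. Electronic energies include no zero-point energy, while a hydrogen moves in this step.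

At the transition state C4-H6 comes to 1.59 Å, and Mn6-H6 measures 1.73 Å at the transition state. The forecast of 1.55 Å for C4-H6 in the transition state ended up 0.04 Å too short, and the forecast of 1.73 Å for Mn6-H6 in the transition structure met the computed value. O3···H5 is 2.00 Å at the saddle point, and at the transition state O3-C4 measures 1.25 Å. N5-H5 comes to 1.03 Å at the saddle point. Mn6-N5 is 2.13 Å at the saddle, and Mn6-P7 stands at 2.33 Å at the saddle point. Mn6-P8 is 2.28 Å at the saddle point. No bond lengths are given for the start and the end, as too few were checked. After the step, C4 carries the former H6 and O3 is an alkoxide oxygen, while the drawn manganese cation keeps its carbon monoxide ligands and all its pincer donors. At the end H5 is still on N5 and holds O3, and the two ions lie together as a pair, and it is not drawn, but at the end H6 is still held by Mn6 as well. The other steps of the cycle were not computed.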